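Start with what the drawings alone allow. In `CC(=O)[N-:8][N+:9](C)=[CH2:4]` the methylene carbon C4 is double-bonded to N9, which carries a methyl group and a formal positive charge. N9 is joined to N8, which carries the formal negative charge and an acetyl group. In `O=[N+]([O-])[CH:1]=[CH2:3]` the carbon C1 bears the nitro group, and its double-bond partner C3 is an unsubstituted methylene end. The product `CC(=O)[N:8]1[N:9](C)[CH2:4][C@H:1]([N+](=O)[O-])[CH2:3]1` is a five-membered ring. To make it, two bonds form: C4-C1 is a new bond from the methylene carbon to the nitro-bearing carbon, and N8-C3 is a new bond from the acylated nitrogen to the free methylene end. In the drawings C4-N9 drops to a single bond, and C1-C3 drops to a single bond as well. The calculated saddle point has the endo shape.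

That is all the structures give away. What has to be known next? Where on the path does the transition state lie? How high is it? Do the bond changes come in one stage or in several? And how long are the two new bonds at given points on the way?

None of this can be discussed until the conventions are fixed. For the energies, barriers are counted from the complex of the two partners; unless something else is named they are given in electronic energy, in the gas phase, at B3LYP-D3(BJ)/def2-SVP. For the bonding, charges are IAO charges and bond orders are Wiberg bond orders in the IAO basis.

Take the location to begin with: the transition state comes at 37% of the stretch of the path in which the bonds change. A position in percent still needs a reading in terms of the bonds, and judged by how far the bond changes have come, the transition state is early. The height is the next thing to demand. The climb comes out as a barrier in electronic energy above the complex of the two partners at B3LYP-D3(BJ)/def2-SVP in the gas phase that comes to 2.7 kcal/mol. One method alone is thin ground for a height, and the same geometries evaluated a second time yield a barrier in electronic energy above the complex of the two partners at ωB97M-V/def2-TZVP//B3LYP-D3(BJ)/def2-SVP in the gas phase that comes to 5.3 kcal/mol.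

Now the shape of the bond changes. Is there a pause between them anywhere? Here the computed path is plain: along the path the bonds change in one stage. Each new bond also has its own marker on the path: C4-C1 reaches half of its change at 64% of the stretch of the path in which the bonds change, and N8-C3 reaches half of its change at 48% of that stretch.

Markers are summaries, and a sceptic wants to see the atoms. Look at the middle of the stretch and read off both new contacts and the energy: at 50% of the stretch of the path in which the bonds change the electronic energy at B3LYP-D3(BJ)/def2-SVP in the gas phase is 1.3 kcal/mol above the complex of the two partners, with C4-C1 at 2.30 Å (bond order 0.34), N8-C3 at 1.92 Å (0.56).

What remains to ask is how the ring stands close to the product end. The quantities to look at are again the two distances, their bond orders, and the energy relative to the complex: at 96% of that stretch the energy is -30.5 kcal/mol, with C4-C1 at 1.69 Å (bond order 0.87), N8-C3 at 1.53 Å (0.93).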